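`C[S@+:8]([CH2-:2])[CH2:3][CH2:6]c1cccc(Cl)c1`

What sits on the reacting atoms? The positively charged sulfur S8 bears a methyl group, the negatively charged methylene carbon C2 and the chain carbon C3. C3 is bonded to C6, which bears H6 and a phenyl ring with a chlorine meta to the chain. The step as drawn is `C[S@+:8]([CH2-:2])[CH2:3][CH2:6]c1cccc(Cl)c1>>C[S:8][CH3:2].Clc1cccc([CH:6]=[CH2:3])c1`. What must change to get from left to right? H6-C2 forms, H6-C6 and C3-S8 break, and C6-C3 rises to a double bond. The step drawn here, read from left to right, is an alpha',beta elimination of a free sulfonium ylide over five centres, the ylide carbon taking the beta hydrogen, giving an alkene and a sulfide.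

What could be said before any calculation? The forecaster reasoned that the aryl ring would make H6 acidic and would assist both the proton transfer and the carbon-sulfur cleavage. The forecaster judged that the ylide carbon would be a strong base, so the proton transfer should be easy. The forecaster assumed that the cyclic arrangement would need a partly eclipsed chain and that this would cost some energy. For the overall energy, the forecaster reasoned that the products would gain a strong carbon-hydrogen bond and a conjugated pi bond and would lose only a weak carbon-sulfur bond, a mistaken tally, since the H6-C6 bond also breaks. On the forecaster's tally, the step should run strongly downhill.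

A sceptic first asks what a quoted barrier is a barrier of. The terms have to be fixed: unless something else is named, an energy here is an electronic energy at ωB97M-V/def2-TZVP on geometries from B3LYP-D3(BJ)/def2-SVP in the gas phase, and a barrier is counted from the reactant at its lowest located minimum. How high is the saddle point, then? The calculation gives a barrier of 17.0 kcal/mol in electronic energy above the reactant at its lowest located minimum at ωB97M-V/def2-TZVP//B3LYP-D3(BJ)/def2-SVP in the gas phase. The blind forecast of 21.0 kcal/mol for the barrier in electronic energy above the reactant at its lowest located minimum at ωB97M-V/def2-TZVP//B3LYP-D3(BJ)/def2-SVP in the gas phase was 4.0 kcal/mol too high.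

What happens to that figure once vibrations count? Zero-point energy is the vibrational energy that a molecule keeps even at absolute zero. Including it, the step shows a barrier of 14.7 kcal/mol in electronic energy with zero-point energy above the reactant at its lowest located minimum at ωB97M-V/def2-TZVP//B3LYP-D3(BJ)/def2-SVP in the gas phase. Enthalpy is the next kind to ask about, and here the step has a barrier of 14.3 kcal/mol in enthalpy above the reactant at its lowest located minimum at ωB97M-V/def2-TZVP//B3LYP-D3(BJ)/def2-SVP in the gas phase. Free energy is the next question, and the answer is a barrier of 15.2 kcal/mol in free energy (harmonic, 1 atm) above the reactant at its lowest located minimum at ωB97M-V/def2-TZVP//B3LYP-D3(BJ)/def2-SVP in the gas phase. What of the low modes? Treating them after Grimme brings a barrier of 15.2 kcal/mol in free energy (low modes after Grimme, 1 atm) above the reactant at its lowest located minimum at ωB97M-V/def2-TZVP//B3LYP-D3(BJ)/def2-SVP in the gas phase. And the standard state? Changing it leaves the step with a barrier of 15.2 kcal/mol in free energy (low modes after Grimme, 1 M) above the reactant at its lowest located minimum at ωB97M-V/def2-TZVP//B3LYP-D3(BJ)/def2-SVP in the gas phase.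

From where is the count made? The left side of the drawing holds one molecule. The minimum at the reactant end of the path is a starting point of its own, and from it the step has a barrier of 17.0 kcal/mol in electronic energy above the minimum at the reactant end of the path at ωB97M-V/def2-TZVP//B3LYP-D3(BJ)/def2-SVP in the gas phase.

Where does the step lead? The path ends with a reaction energy of -32.9 kcal/mol in electronic energy between the minima at the two ends of the path at ωB97M-V/def2-TZVP//B3LYP-D3(BJ)/def2-SVP in the gas phase. The same minima show a reaction energy of -39.2 kcal/mol in electronic energy between the minima at the two ends of the path at B3LYP-D3(BJ)/def2-SVP in the gas phase. The separate molecules show a reaction energy of -28.2 kcal/mol in electronic energy between the separate, relaxed molecules of the two sides at ωB97M-V/def2-TZVP//B3LYP-D3(BJ)/def2-SVP in the gas phase. The blind forecast of -36.0 kcal/mol for the reaction energy in electronic energy between the separate, relaxed molecules of the two sides at ωB97M-V/def2-TZVP//B3LYP-D3(BJ)/def2-SVP in the gas phase was 7.8 kcal/mol too low.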